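The forecaster thought first of a methyl group that has to leave a positively charged nitrogen and arrive at a carbanionic carbon two atoms away. That much is in the drawing. The reactant `C/C(=[C-:1]/C)[N+:3](=[O:6])[CH3:7]` carries the formal negative charge on C1 and the formal positive charge on N3, and N3 bears both O6 and the methyl carbon C7. In the product `CC(=[C:1](C)[CH3:7])[N:3]=[O:6]` the methyl carbon is attached to C1, and neither atom has a formal charge. C7-C1 forms and C7-N3 breaks, with one carbon atom of the chain lying between C1 and N3.

What would have to be known to name a barrier from this alone? The forecaster reasoned that the methyl group would have to bridge the two ends in a tight cyclic arrangement. It reasoned that an alkyl group should be a poor migrator in a shift of this kind, with both partial bonds weak while it crosses. The cost of distortion was expected to fall due before the new bond could pay anything back, so the forecaster expected a high barrier. The forecaster thought that the anionic carbon as the attacking end and the charged nitrogen as the departing end should ease the climb somewhat. On the geometry, the forecaster pictured the bond to nitrogen as clearly stretched and the bond to carbon as still long. On the position of the saddle point, the forecaster argued that the cancelling of the charges would pull it toward the reactant side, but that the motion required for bridging would push it back. Its guess for the position was therefore central.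

How many stages does the path have? In the calculation, the path has a single stage, and the saddle point carries a single imaginary frequency of 545i cm-1.

Where does the methyl carbon stand at that point? For reference, the breaking bond starts with C7-N3 measuring 1.46 Å at the reactant end of the path. The optimised saddle point has C7-N3 measuring 1.90 Å at the transition state. On this distance, the forecast of 1.90 Å for C7-N3 came out exactly right, which counts as a hit. The other partial bond comes next, with C7-C1 measuring 2.21 Å. The forecast of 2.10 Å for C7-C1 came out 0.11 Å too short, which counts as a hit. At the end of the journey the calculation has C7-C1 measuring 1.50 Å at the product end of the path.

A length alone does not say how much bonding is left, and for that a definition is needed: charges are IAO charges and bond orders are Wiberg bond orders in the IAO basis, at B3LYP-D3(BJ)/def2-SVP. The saddle point shows a bond order of 0.54 for C7-N3 at the transition state and a bond order of 0.33 for C7-C1. Counted as progress, C7-N3 has covered 45% of the way to its product bond order, and C7-C1 has covered 31% of the way to its product bond order. For the pair, the two forming and breaking bonds have made 38% of their change in bond order on average. As to where the saddle point lies along the way, the blind forecast that the transition state would be central does not hold: this is an early transition state.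

What remains is the height, and a height needs a reference and a method. The convention: barriers are counted from the minimum at the reactant end of the path; unless something else is named they are given in electronic energy, in the gas phase, at ωB97M-V/def2-TZVP//B3LYP-D3(BJ)/def2-SVP. The ends of the path are separated by a reaction energy in electronic energy between the minima at the two ends of the path at ωB97M-V/def2-TZVP//B3LYP-D3(BJ)/def2-SVP in the gas phase that comes to -69.9 kcal/mol. For the climb itself the computed result is a barrier in electronic energy above the minimum at the reactant end of the path at ωB97M-V/def2-TZVP//B3LYP-D3(BJ)/def2-SVP in the gas phase that comes to 20.1 kcal/mol. Against that figure, the blind forecast of 38.0 kcal/mol for the barrier in electronic energy above the minimum at the reactant end of the path at ωB97M-V/def2-TZVP//B3LYP-D3(BJ)/def2-SVP in the gas phase came out 17.9 kcal/mol too high.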